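`CO/[CH:4]=[CH:1]/[CH:8]=[CH2:3].O=C[CH:6]=[CH2:5]`

Both reactions start from the same diene, `[CH2:3]=[CH:8]/[CH:1]=[CH:4]/OC`, with its methoxy group on C4 and its methylene end at C3. Both partners carry a methylene carbon, C5, joined to C6. In both reactions the same two bonds form, C3-C6 and C4-C5, and a six-membered ring closes.

One thing differs: the group on C6, formyl in `[CH2:5]=[CH:6]C=O` and cyano in `[CH2:5]=[CH:6]C#N`. C6 itself gains a bond in this step. The change therefore sits on a reacting atom, and C5 stands next to it. What has to be known? How high is each barrier, and which of the two new bonds responds to the change of group?

One convention comes ahead of any energy: unless something else is named, an energy here is an electronic energy at ωB97M-V/def2-TZVP on geometries from B3LYP-D3(BJ)/def2-SVP in the gas phase, and a barrier is counted from the separated molecules. In the calculation, going from the formyl member to the cyano member raises the barrier in electronic energy above the separated molecules at ωB97M-V/def2-TZVP//B3LYP-D3(BJ)/def2-SVP in the gas phase by 1.6 kcal/mol, from 19.0 kcal/mol to 20.6 kcal/mol.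

A barrier alone leaves the structure of the saddle point open, and each member's saddle point has to be examined in its own right. The group stands on C6. The bond to ask about next is C3-C6. How long is it in each member? The optimised structures have it that C3-C6 at the transition state of the cyano member, 2.31 Å, is shorter than that bond at the transition state of the formyl member, 2.40 Å. C4-C5 forms at C5, the neighbour of C6. What does that distance do? On this bond, the calculation finds that C4-C5 at the transition state of the formyl member, 2.08 Å, is shorter than that bond at the transition state of the cyano member, 2.17 Å.

How do the two distances stand within each transition state? C4-C5 at the transition state of the formyl member, 2.08 Å, is shorter than C3-C6, 2.40 Å, and C3-C6 at the transition state of the cyano member, 2.31 Å, is longer than C4-C5, 2.17 Å.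

Charges and progress need a definition of their own: bond orders are Wiberg bond orders in the IAO basis and charges are IAO charges, at B3LYP-D3(BJ)/def2-SVP. What sits on the four carbons that make the new bonds? By the calculation, the two members are about the same in the charge on C3, the charge on C4, the charge on C6 and the charge on C5, all at the transition state. How far has each step come at its saddle point? In the computed structures, the transition state is early in both members.

Where does each step end? At the end of the step, the computed result is that the reaction energy in electronic energy between the separate, relaxed molecules of the two sides at ωB97M-V/def2-TZVP//B3LYP-D3(BJ)/def2-SVP in the gas phase for the formyl member, -41.2 kcal/mol, is higher than that for the cyano member, -43.5 kcal/mol.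

Does the barrier go along with the C4-C5 distance at the transition state?

In this pair the lower barrier in electronic energy above the separated molecules at ωB97M-V/def2-TZVP//B3LYP-D3(BJ)/def2-SVP in the gas phase goes with the shorter C4-C5 distance at the transition state.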